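The forecaster could see the structures, the bonds that change, the level and the medium. It could see no number from the calculation. I begin in the same place, with the step as drawn: `CC[S:8][O:2][CH2:9][C:6]#[C:5]Cc1ccccc1>>CC[S@:8](=[O:2])[C:5](Cc1ccccc1)=[C:6]=[CH2:9]`.

The step drawn here, read from left to right, is a [2,3]-sigmatropic rearrangement of a propargylic sulfenate to an allenyl sulfoxide.

I read the left side atom by atom. An ethyl group sits on S8. S8 is bonded to O2, and O2 is bonded to the methylene carbon C9. C9 is joined to C6, and C6 is triple-bonded to C5. C5 carries the benzyl group. Now the right side. S8 still holds its ethyl group, and it is double-bonded to O2. S8 is also bonded to C5. C5, C6 and C9 make up an allene, with C6 in the centre. So C5-S8 forms and C9-O2 breaks. C5-C6 goes from a triple bond to a double bond. C6-C9 rises to a double bond. O2-S8 rises to a double bond. The reacting atoms form a ring of five atoms: S8, O2, C9, C6 and C5. I commit to that reading and move on.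

Now I follow the forecaster's reasoning. The forecaster pictured the electrons running around that ring. It reasoned that no charged intermediate was needed. The forecaster judged the driving force to be strong. It argued that a sulfur-oxygen single bond was traded for a robust sulfur-oxygen double bond and a new carbon-sulfur bond. The forecaster concluded that such a large downhill change should pull the transition state toward the reactant side. That should make it an early transition state. The forming C5-S8 should still be long there, and the breaking C9-O2 should be only modestly stretched. The forecaster thought the sulfur lone pairs made a willing nucleophile toward the alkyne end. It reasoned that the sigmatropic topology kept both partners close. The forecaster reasoned its way to a barrier from those two points.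

Those are the commitments. Now I turn to the calculation, and I fix the convention: unless something else is named, barriers are counted from the reactant at its lowest located minimum and given in electronic energy, in the gas phase, at ωB97M-V/def2-TZVP//B3LYP-D3(BJ)/def2-SVP.

The climb comes first. The calculation gives a 20.4 kcal/mol barrier in electronic energy above the reactant at its lowest located minimum at ωB97M-V/def2-TZVP//B3LYP-D3(BJ)/def2-SVP in the gas phase. The blind forecast of 17.0 kcal/mol for the barrier in electronic energy above the reactant at its lowest located minimum at ωB97M-V/def2-TZVP//B3LYP-D3(BJ)/def2-SVP in the gas phase lies 3.4 kcal/mol under the calculated value.

The step as a whole has a reaction energy that comes to -5.0 kcal/mol in electronic energy between the reactant and the product, each at its lowest located minimum at ωB97M-V/def2-TZVP//B3LYP-D3(BJ)/def2-SVP in the gas phase.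

Next I take the forming bond. The path ends with C5-S8 measuring 1.85 Å at the product end of the path. The optimised structure has C5-S8 measuring 2.30 Å at the transition state. The forecast of 2.45 Å for C5-S8 is 0.15 Å longer than the calculated value and counts as a hit.

Then the breaking bond. The path starts with C9-O2 measuring 1.43 Å at the reactant end of the path. The computed saddle structure then has C9-O2 measuring 1.91 Å at the transition state. The forecast of 1.95 Å for C9-O2 is 0.04 Å longer than the calculated value and counts as a hit.

Lengths alone leave me short of a measure of progress, so I need one. I settle the terms: bond orders are Wiberg bond orders in the IAO basis and charges are IAO charges, at B3LYP-D3(BJ)/def2-SVP.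

I start with the three bonds of the carbon chain and the sulfur-oxygen link. The calculation shows C6-C9 with a bond order of 1.43 at the transition state, O2-S8 with a bond order of 1.12 and C5-C6 with a bond order of 2.28.

Charges are next, each atom beside its own starting value. For sulfur I read 0.30 e on S8 at the reactant end of the path and 0.66 e on S8 at the transition state. For oxygen I read -0.50 e on O2 at the reactant end of the path and -0.66 e on O2 at the transition state.

Back to the two drawn bonds. I find C5-S8 with a bond order of 0.41 and C9-O2 with a bond order of 0.46. C5-S8 has covered 51% of the way to its product bond order, and C9-O2 has covered 52% of the way to its product bond order. At the transition state, C9-O2 and C5-S8 are about equally far along. On average the two forming and breaking bonds stand at 51% of their change in bond order at the transition state. The calculation also has a synchronicity of 1.00 at the transition state. Along the path the bonds change in one stage.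

The blind forecast that the transition state would be early does not hold: this is a central transition state.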